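Question: for the step `N#CC[N:8]=[N+:6]=[N-:9].C1COC(C[C:7]#[CH:2])O1>>N#CC[n:8]1[n:6][n:9][cH:2][c:7]1CC1OCCO1`, how high is the barrier, and what does that number depend on?

Two bonds have to be made, N8-C7 and N9-C2. Nothing has to be broken outright: C7-C2, a triple bond on the left, stays as a ring bond on the right, and N6-N9 stays as a ring bond too. N8 is the azide nitrogen that carries the methylene and cyano group, N6 is the central nitrogen, and N9 is the terminal one. C7 is the inner alkyne carbon, which carries the methylene leading to the dioxolane ring, and C2 is the terminal carbon, which keeps its hydrogen. The new ring of the product has five atoms.

The step drawn here, read from left to right, is a 1,3-dipolar cycloaddition of an azide to an alkyne.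

How high is the saddle point between the two ends of this path? And how far does that height depend on the kind of energy quoted for it?

A convention comes first: unless the sentence names something else, read every energy as electronic energy at ωB97M-V/def2-TZVP on geometries from B3LYP-D3(BJ)/def2-SVP in the gas phase and every barrier as measured from the separated molecules. On this footing the calculation places the saddle point at a 16.4 kcal/mol barrier at ωB97M-V/def2-TZVP//B3LYP-D3(BJ)/def2-SVP in the gas phase, in electronic energy, above the separated molecules.

The next kind of energy brings in the zero-point term. The same saddle point then stands at a 17.3 kcal/mol barrier at ωB97M-V/def2-TZVP//B3LYP-D3(BJ)/def2-SVP in the gas phase, in electronic energy with zero-point energy, above the separated molecules.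

Enthalpy is the next step along the series. Here the saddle point has a 16.9 kcal/mol barrier at ωB97M-V/def2-TZVP//B3LYP-D3(BJ)/def2-SVP in the gas phase, in enthalpy, above the separated molecules. The comparison at the geometry level runs the same way: at B3LYP-D3(BJ)/def2-SVP in the gas phase, enthalpy in place of electronic energy moves the barrier, counted from the separated molecules, by 0.5 kcal/mol: the two values count as about the same.

The quantity that enters the rate expression of transition state theory is the thermodynamic cost of carrying the reactants up to the saddle point at a stated temperature and standard state. For this cycloaddition the answer is a 30.1 kcal/mol barrier at ωB97M-V/def2-TZVP//B3LYP-D3(BJ)/def2-SVP in the gas phase, in free energy (harmonic, 1 atm), above the separated molecules. Seen at the geometry level, at B3LYP-D3(BJ)/def2-SVP in the gas phase, free energy (harmonic, 1 atm) in place of electronic energy raises the barrier, counted from the separated molecules, by 13.7 kcal/mol.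

The low modes are the next setting, and with them the saddle point stands at a 31.0 kcal/mol barrier at ωB97M-V/def2-TZVP//B3LYP-D3(BJ)/def2-SVP in the gas phase, in free energy (low modes after Grimme, 1 atm), above the separated molecules.

The final setting is the standard state. The harmonic treatment there reaches a 28.2 kcal/mol barrier at ωB97M-V/def2-TZVP//B3LYP-D3(BJ)/def2-SVP in the gas phase, in free energy (harmonic, 1 M), above the separated molecules. The treatment of the low modes, in that same standard state, gives a 29.1 kcal/mol barrier at ωB97M-V/def2-TZVP//B3LYP-D3(BJ)/def2-SVP in the gas phase, in free energy (low modes after Grimme, 1 M), above the separated molecules.

Where does the step lead?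

The step has a -69.1 kcal/mol reaction energy at ωB97M-V/def2-TZVP//B3LYP-D3(BJ)/def2-SVP in the gas phase, in electronic energy, between the minima at the two ends of the path.

It also has a -68.4 kcal/mol reaction energy at B3LYP-D3(BJ)/def2-SVP in the gas phase, in electronic energy, between the minima at the two ends of the path.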